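Which bonds have to be made and broken in the step `C1C[N+:7]([O-:2])=[CH:1]C1.FC(F)[C:3](C(F)(F)F)=[O:6]>>FC(F)[C@@:3]1(C(F)(F)F)[O:2][N:7]2CCC[C@@H:1]2[O:6]1`, and what stands at the reacting atoms?

As drawn, from left to right, this step is a 1,3-dipolar cycloaddition of a nitrone to a carbonyl group.

Two bonds have to be made, C1-O6 and O2-C3, and no pair of atoms bonded on the left is parted on the right. C1-N7 drops to a single bond, and O6-C3 drops to a single bond.

The nitrone is a five-membered ring of four carbons and N7, with the double bond running from N7 to C1. As drawn, N7 carries a formal positive charge and O2, its oxygen outside the ring, a formal negative charge. C1 carries a single hydrogen.

The second molecule is an open-chain ketone whose carbonyl group is C3 double-bonded to O6. A trifluoromethyl group and a difluoromethyl group stand on C3.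

The product is one neutral molecule, drawn without formal charges. Its new ring has five members, C3, O2, N7, C1 and O6, and shares an edge with the ring of the nitrone, so the product is bicyclic. Both oxygens of the new ring are single-bonded to C3 or C1 on the carbon side: O2 to C3, and O6 to both C3 and C1. C1 and C3 are stereocentres in the product, and the drawing specifies the configuration at each of them.

In this class two molecules become one; a single level serves throughout, B3LYP-D3(BJ)/def2-SVP in the gas phase, for geometries and harmonic frequencies too; for both reaction energies the reactant side's energy is taken off the product side's: a difference between the separate, relaxed molecules of the two sides. This step's reaction energy: -28.7 kcal/mol in electronic energy, -25.0 kcal/mol with zero-point energy; the correction is +3.7 kcal/mol. Joining two molecules into one turns part of their free motion into vibrations; each vibration holds zero-point energy even at absolute zero, and the product side carries more of that energy. Over all 22,029 computed steps in which two molecules become one, whatever their class, none larger than 28 non-hydrogen atoms, the corrections centre on a median of +4.5 kcal/mol, with four in five between +3.4 kcal/mol and +5.6 kcal/mol; so a step of no known class is estimated by its electronic reaction energy plus 4.5 kcal/mol, with 1.1 kcal/mol as the margin. That margin comes from the classes counted, most of them cycloadditions, and holds less often outside them. Within the class, over 36 counted steps, the correction has its median at +3.9 kcal/mol; +3.4 kcal/mol to +4.5 kcal/mol holds four of five; the step told here stands inside that range. The class's rule gives a further step's reaction energy with zero-point energy as its electronic reaction energy plus 3.9 kcal/mol, give or take 0.6 kcal/mol (how far that range reaches from its median); neither margin says how accurate a reaction energy is at this level: each measures the spread of the correction. This step by the coarser rule: -24.2 kcal/mol, against -25.0 kcal/mol from the calculation, a gap of 0.8 kcal/mol, inside that rule's margin of 1.1 kcal/mol. The class's rule yields -28.7 kcal/mol plus 3.9 kcal/mol, that is -24.8 kcal/mol, and leaves 0.2 kcal/mol to the computed -25.0 kcal/mol: inside the class's margin of 0.6 kcal/mol; on this step the class's rule is the closer of the two.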